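What barrier does the calculation give for the step below, and what does its place among the steps of its class say for a next step of that class? In `O=[C:8]1[C@@H:9]2C[C@@H](c3ccsc3)[C@@H:1]([CH:5]=[CH:2]2)[O:4]1>>O=[C:8]=[O:4].c1cc([C@@H]2C[CH:9]=[CH:2][CH:5]=[CH:1]2)cs1`, the reactant carries a lactone bridge: C8 is the carbonyl carbon, bonded to the ring oxygen O4 and to the bridgehead C9, and O4 is also bonded to the second bridgehead, C1. Two further bridges join C9 and C1. One is the alkene unit of C2 and C5, with C2 on C9 and C5 on C1. The other has two carbons: a methylene group on C9 and, on C1, a carbon that carries a thiophene ring and one hydrogen. As drawn, from left to right, this step is a retro-Diels-Alder loss of carbon dioxide from the bicyclic adduct of a 2-pyrone and an alkene. Two bonds break, C9-C8 and C1-O4. C8 and O4 leave with the carbonyl oxygen as carbon dioxide, in which O4-C8 rises to a double bond. The other product is a six-membered carbocycle, a cyclohexadiene: C9-C2 rises to a double bond, as does C5-C1, and C2-C5 drops to a single bond. C9 and C1 are now alkene carbons, each bearing one hydrogen.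

Geometries from B3LYP-D3(BJ)/def2-SVP; on them electronic energies in the gas phase, barriers from the reactant at its lowest located minimum. From M06-2X/def2-TZVP to ωB97M-V/def2-TZVP this step's barrier goes from 39.2 kcal/mol to 38.6 kcal/mol: by -0.6 kcal/mol. Its class, 244 steps computed alike, has a median of -0.5 kcal/mol for that change, with eight of ten from -0.7 kcal/mol to -0.2 kcal/mol: this step lies inside that span. With the median of the class added, the barrier at M06-2X/def2-TZVP met the one at ωB97M-V/def2-TZVP within 0.3 kcal/mol in eight of ten or more of the counted steps; the same sum and allowance serve for a next step computed alike. This step's own barriers, 39.2 kcal/mol at M06-2X/def2-TZVP and 38.6 kcal/mol at ωB97M-V/def2-TZVP, differ by 0.6 kcal/mol; adding the median gives 38.7 kcal/mol and leaves 0.1 kcal/mol: within the allowance. This step does not belong to the 244 steps counted.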